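A: Start with the ring as drawn: `CC(C)([c:2]1[n:3][s:4][c:6](=O)[o:5]1)C1CCCC1`. The ring has five atoms. C2 is bonded to N3 and O5, and C6 sits between S4 and O5 and carries the carbonyl oxygen. On C2 stands a quaternary carbon with two methyl groups and a cyclopentyl arm.

B: And the other member?

A: It is `CC(C)CC(C)(C)[c:2]1[n:3][s:4][c:6](=O)[o:5]1`, with the same ring and the same quaternary carbon, and an isobutyl arm in place of the cyclopentyl. So the one change sits next to a reacting atom, on the carbon attached to C2, and neither arm touches the ring.

B: What happens to the ring?

A: Read it off the cyclopentyl reaction: `CC(C)(C1CCCC1)[c:2]1[n:3][s:4][c:6](=O)[o:5]1>>CC(C)(C1CCCC1)[C:2]#[N+:3][S-:4].O=[C:6]=[O:5]`. Two bonds break, C2-O5 and S4-C6. C6 leaves with O5 and the carbonyl oxygen as `O=C=O`, and C2, N3 and S4 stay on the arm as `CC(C)(C#[N+][S-])C1CCCC1`.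

B: What would one expect from the structures alone?

A: The forecaster reasoned that neither arm was conjugated with the ring. It reasoned that any influence would travel only through saturated bonds. The effect on the breaking bonds should be nearly identical in the two members. The forecaster expected the two barriers to coincide closely, with the cyclopentyl member very slightly lower from marginally better donation into the breaking bond at C2.

Energies are given in electronic energy at ωB97M-V/def2-TZVP//B3LYP-D3(BJ)/def2-SVP in the gas phase, unless something else is named, and a barrier is counted from the reactant at its lowest located minimum. The blind forecast that the two barriers would come out about the same does not hold: the barrier in electronic energy above the reactant at its lowest located minimum at ωB97M-V/def2-TZVP//B3LYP-D3(BJ)/def2-SVP in the gas phase for the cyclopentyl member, 36.5 kcal/mol, is lower than that for the isobutyl member, 38.1 kcal/mol. On the size of the gap, the blind forecast of 0.3 kcal/mol for the gap between the two barriers in electronic energy above the reactant at its lowest located minimum at ωB97M-V/def2-TZVP//B3LYP-D3(BJ)/def2-SVP in the gas phase came out 1.3 kcal/mol too small.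

B: Put the difference from one member to the other in a single line.

A: The barrier in electronic energy above the reactant at its lowest located minimum at ωB97M-V/def2-TZVP//B3LYP-D3(BJ)/def2-SVP in the gas phase of the cyclopentyl member lies 1.6 kcal/mol below that of the isobutyl member.

B: Now the transition states. The arm stands on the carbon next to C2. The bond to ask about is C2-O5, then S4-C6.

A: Bond orders are Wiberg bond orders in the IAO basis, at B3LYP-D3(BJ)/def2-SVP. Take the cyclopentyl member: at the transition state of the cyclopentyl member, C2-O5 is further along than S4-C6. Now the isobutyl member: at the transition state of the isobutyl member, C2-O5 is further along than S4-C6.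

B: And how far has each bond come, member against member?

A: The two members are about the same in the mean share of their change in bond order that the two breaking bonds have made, the share of its change in bond order that C2-O5 has made, the share of its change in bond order that S4-C6 has made and the synchronicity, all at the transition state.

B: Where on the path does the saddle point lie?

A: The transition state is late in both members.

B: And where does the step end?

A: The reaction energy in electronic energy between the separate, relaxed molecules of the two sides at ωB97M-V/def2-TZVP//B3LYP-D3(BJ)/def2-SVP in the gas phase for the isobutyl member, 21.9 kcal/mol, is higher than that for the cyclopentyl member, 19.7 kcal/mol.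

B: What about the barriers from the geometry calculation itself?

A: The barrier in electronic energy above the reactant at its lowest located minimum at B3LYP-D3(BJ)/def2-SVP in the gas phase for the isobutyl member, 31.9 kcal/mol, and that for the cyclopentyl member, 30.9 kcal/mol, are about the same.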